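Picture the forecaster's first glance at the drawing; you get the same view: `Cl[C:5]#[N+:1][N-:2]c1ccccc1.C[C:8]#[C:4]CO>>C[c:8]1[c:5](Cl)[n:1][n:2](-c2ccccc2)[c:4]1CO`. As drawn, from left to right, this step is a 1,3-dipolar cycloaddition of a nitrile imine to an alkyne. Partner A is `Cl[C:5]#[N+:1][N-:2]c1ccccc1`, which bears N1, N2 and C5, and partner B is `C[C:8]#[C:4]CO`, which bears C4 and C8. Read the drawing slowly with me. C5 carries the chlorine and is bonded to N1; N1 is bonded to N2, and N2 carries the phenyl ring. In the alkyne, C8 carries the methyl group and C4 carries the hydroxymethyl group. Two bonds form, C5-C8 and N2-C4, and they close a five-membered ring.

What caught the eye first? The forecaster thought the alkyne unactivated. It reasoned that the missing electron-withdrawing group would raise the barrier beside that of an activated partner.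

Which end of the dipole would reach its partner more closely? The forecaster pictured C5 as the electrophilic carbon. It reasoned, probably mistakenly, that the methyl-bearing C8 would be the more nucleophilic alkyne carbon; the usual polarity points to C4. In the forecaster's picture, C4 should be slightly more electron-poor under its hydroxymethyl group, though it is probably the more electron-rich of the two. The chlorine on C5 should withdraw electrons, and the phenyl ring on N2 should spread out the negative charge. The forecaster concluded that C5-C8 should be the tighter contact at the transition state and that N2-C4 should stay longer. Both distances should still be long beside the new bonds of the product.

And where on the path would the saddle point sit? The forecaster expected an exothermic ring closure, and it judged that the transition state would be early. The alkyne and the dipole should be only slightly bent at that point.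

Now leave the forecast behind and turn to the calculation. Start with the saddle point, which has a single imaginary frequency of 278i cm-1; the path has a single stage.

How much energy is at stake? Barriers are counted from the complex of the two partners; unless something else is named they are given in electronic energy, in the gas phase, at ωB97M-V/def2-TZVP//B3LYP-D3(BJ)/def2-SVP. Over the whole step the calculation arrives at a -109.1 kcal/mol reaction energy in electronic energy between the minima at the two ends of the path at ωB97M-V/def2-TZVP//B3LYP-D3(BJ)/def2-SVP in the gas phase. And the climb to the saddle point? It stands at a barrier of 9.8 kcal/mol in electronic energy above the complex of the two partners at ωB97M-V/def2-TZVP//B3LYP-D3(BJ)/def2-SVP in the gas phase. The blind forecast of 16.0 kcal/mol for the barrier in electronic energy above the complex of the two partners at ωB97M-V/def2-TZVP//B3LYP-D3(BJ)/def2-SVP in the gas phase lies 6.2 kcal/mol over the calculated value.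

What does the climb cost each partner? Partner A needs 8.5 kcal/mol of electronic energy to distort partner A into its transition-state shape at B3LYP-D3(BJ)/def2-SVP in the gas phase. Partner B needs 6.0 kcal/mol of electronic energy to distort partner B into its transition-state shape at B3LYP-D3(BJ)/def2-SVP in the gas phase. Set against these stands an electronic interaction energy of -19.5 kcal/mol between the two distorted partners at the transition state at B3LYP-D3(BJ)/def2-SVP in the gas phase. Which frontier orbitals lie nearest each other across the pair? The gap from the HOMO of partner A to the LUMO of partner B at B3LYP-D3(BJ)/def2-SVP, 6.8 eV, is larger than the gap from the HOMO of partner B to the LUMO of partner A at B3LYP-D3(BJ)/def2-SVP, 4.5 eV.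

Now the geometry of the two new contacts. In the optimised structure you find a C5-C8 distance of 2.29 Å at the transition state. The forecast of 2.20 Å for C5-C8 is 0.09 Å shorter than the calculated value and counts as a hit. Beside it stands an N2-C4 distance of 2.66 Å. The forecast of 2.50 Å for N2-C4 is 0.16 Å shorter than the calculated value. Where do these two bonds end up? The finished ring has a C5-C8 distance of 1.42 Å at the product end of the path and an N2-C4 distance of 1.38 Å.

How far along is the saddle point, then? By bond order is meant the Wiberg bond order in the IAO basis, by charge the IAO charge, at B3LYP-D3(BJ)/def2-SVP. The optimised structure shows C5-C8 with a bond order of 0.22 at the transition state and N2-C4 with a bond order of 0.13. The partners' own bonds appear as C5-N1 with a bond order of 2.00, N1-N2 with a bond order of 1.39 and C8-C4 with a bond order of 2.56. Counted as a share of the way, C5-C8 stands at 17% of its change in bond order, and N2-C4 stands at 10% of its change in bond order. On average the two forming bonds stand at 14% of their change in bond order. The imaginary mode offers its own measure: C5-C8 makes up 78% of the stretching of the two forming bonds in the imaginary mode, and N2-C4 makes up 22% of the stretching of the two forming bonds in the imaginary mode. Along the path C5-C8 changes before N2-C4. The blind forecast that the transition state would be early holds: the transition state is early.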